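Take the reaction as drawn, `Clc1ccc([C:8]#[N+:4][S-:7])cc1.N#CC[CH:2]=[CH2:3]>>N#CC[C@H:2]1[S:7][N:4]=[C:8](c2ccc(Cl)cc2)[CH2:3]1`, and read off what sits on or next to the reacting atoms. What does C8 carry? A benzene ring, with a chlorine atom para to the point of attachment. C8 is triply bonded to N4, and N4 is bonded to S7, the end of a three-atom chain. The drawing puts a formal positive charge on N4 and a formal negative charge on S7.

And the other partner? Its reacting atoms are C2 and C3, joined by a double bond. C3 is a methylene end with two hydrogens and nothing else on it. C2 holds one hydrogen and a side chain: one methylene group, then the cyano group. So one methylene group separates the cyano group from C2, and the cyano group appears unchanged in the product.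

What changes from left to right? Look at the product and find which atom is bonded to which. S7 now has a bond to C2, the carbon with the side chain. C8 now has a bond to C3, the methylene end. That makes two new bonds, C8-C3 and S7-C2. Go round the ring: C2, S7, N4, C8, C3, and back to C2. That is a ring of five atoms in the product. What happens to the old multiple bonds? C8-N4 drops to a double bond, and C3-C2 drops to a single bond. The formal charges are gone from the product as drawn. The chlorophenyl ring now stands on C8 as a substituent of the new ring, and the cyano side chain stands on C2. C2 has become a stereocentre, with hydrogen, S7, C3 and the side chain around it.

What does it cost to reach the saddle point between these two partners?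

Energies are electronic, at B3LYP-D3(BJ)/def2-SVP; the barrier is counted from the complex of the two partners; each number in a solvent rests on single points at the gas-phase geometries and is set against the gas phase; 0.5 kcal/mol or less counts as about the same. For this step the calculation arrives at a barrier of 14.2 kcal/mol in the gas phase. With the conductor-like model, acetonitrile lowers the barrier by 1.4 kcal/mol; toluene lowers it by 0.7 kcal/mol. With SMD, acetonitrile lowers the barrier by 1.2 kcal/mol; toluene lowers it by 0.1 kcal/mol: the second counts as about the same as in the gas phase. Between the conductor-like model and SMD the barrier differs most for toluene: by 0.6 kcal/mol, SMD's being the higher.

Charges are IAO charges. The labelled atoms are C8, N4 and S7 of the three-atom chain and C2 and C3 of the double bond; at them C8-C3 and S7-C2 form, C8-N4 drops to a double bond and C3-C2 drops to a single bond. Signs aside, the labelled atoms bear about as much charge at the transition state as at the reactant end of the path. Take 100 steps computed alike whose labelled atoms bear about as much charge, signs aside, at the transition state: acetonitrile in the conductor-like model lowers the barrier in 46 of them, leaves it about the same in 36 and raises it in 18; this step is among the 46 with the lower barrier; in SMD acetonitrile lowers this step's barrier.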